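Exam question: in `C[Se:6]c1cc(F)cc(F)c1.C[C:7](=[O:4])[O:5][OH:8]>>C[Se@@:6](c1cc(F)cc(F)c1)=[O:8].C[C:7]([OH:4])=[O:5]`, which bonds have to be made and broken, and what does this step say about a further step of its class?

The step drawn here, read from left to right, is an oxidation of a selenide to the selenoxide by a peracid.

Se6-O8 and H8-O4 are the two bonds to be made; O8-H8 and O8-O5 are the two to be broken. The left side holds two molecules. In the selenide, Se6 carries a methyl group and a phenyl ring, and the ring has two fluorine atoms, each meta to the ring carbon bonded to Se6. The peracid is peracetic acid: C7 bears a methyl group, a double bond to O4 and a single bond to O5, and O5 is joined to O8, the oxygen that carries H8.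

O8 leaves O5 and passes to Se6, where the new Se6-O8 bond forms. H8 leaves O8 and passes to O4, where the new H8-O4 bond forms. In the same step, C7-O4 drops to a single bond and O5-C7 rises to a double bond.

The right side also holds two molecules. The selenoxide has three groups on Se6: the methyl group, the difluorophenyl ring and O8, drawn with a double bond. Its configuration at Se6 is drawn as a defined one. The second product is acetic acid, in which O4 is now the hydroxyl oxygen bearing the former H8 and O5 is the carbonyl oxygen on C7.

Both levels are run on one set of geometries, from B3LYP-D3(BJ)/def2-SVP; reaction energies are differences between the separate, relaxed molecules of the two sides; the energies are electronic, in the gas phase.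

This step's reaction energy is -23.6 kcal/mol at B3LYP-D3(BJ)/def2-SVP and -30.5 kcal/mol at B3LYP-D3(BJ)/def2-TZVP: the reaction energy shifts by -6.9 kcal/mol.

In this class, with 36 steps counted, the shift has its median at -7.0 kcal/mol; -7.6 kcal/mol to -5.9 kcal/mol holds eight of ten; this step, one of those counted, lies inside that span.

With a further step of this class in hand, take 7.0 kcal/mol off the value at B3LYP-D3(BJ)/def2-SVP, and the result estimates its reaction energy at B3LYP-D3(BJ)/def2-TZVP; the margin is 1.1 kcal/mol, that span's farthest reach from its median; that margin is on the change of level alone.

Worked on this step, -23.6 kcal/mol less 7.0 kcal/mol makes -30.6 kcal/mol; the calculation at B3LYP-D3(BJ)/def2-TZVP has -30.5 kcal/mol; the difference, 0.1 kcal/mol, is inside the margin.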